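Start with the neighbours of each moving bond. In `c1cc2[c:6]([c:4](-[c:2]3[c:5](F)ccc[cH:3]3)[cH:1]c(=O)n2C)[cH:8]c1[C@@](c1n(cnc1)C)(c1ccc(cc1)Cl)OC`, molecule A, a fluorophenyl ring hangs off the pyridone half of a methylated quinolinone, and the benzene half of that core carries a carbon holding a methoxy group, a chlorophenyl ring and a methylimidazole ring. In `[c:11]1(-[c:9]2[cH:10]c(C(F)(F)F)cc3[nH]nc[c:14]32)[c:15]([F:13])cnc[cH:16]1`, molecule B, a fluoropyridine ring hangs off the benzene half of an indazole, which also carries a trifluoromethyl group. In each the step is a turn about the bond between two aromatic rings, through the plane. Both drawings share a layout at the bond: one ortho fluorine on the swinging ring, and one ring-fusion atom on the core side. Behind both energies and geometries stands a neural network potential named OrbMol v2. The difference at the bond lies in what surrounds those atoms: in A the fusion atom leads on to a benzene ring with a peri hydrogen, and the swinging ring is all carbon, while in B the fusion atom belongs to a pyrazole ring, and the swinging ring holds a nitrogen.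

Now A, atom by atom. Around C4-C2 of molecule A, C5 bears a fluorine, C3 bears a hydrogen, C6 belongs to a fused ring and C1 bears a hydrogen. On the core, C1 sits next to the carbonyl carbon, and H8 sits on the benzene carbon attached to C6. Going through the plane brings C6 of molecule A past C3 and C1 past C5. The twist about C4-C2 of molecule A moves from about 65° through 14° at the top to about 65°. On the edge where C6 of molecule A faces C3, the closest contact at the top is H8···H3 at 1.62 Å. Next comes the energy side. Values are gas-phase electronic energy, measured from the starting form. The path crests at a saddle point 16.8 kcal/mol above the start for molecule A. A single starting conformer stands behind each barrier. The step of molecule A ends 2.1 kcal/mol above its start.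

On to B, read the same way. Of the four atoms beside the axis of molecule B, C14 belongs to a fused ring, C10 bears a hydrogen, C15 bears a fluorine and C16 bears a hydrogen. Here C10 lies between C9 and the carbon holding the trifluoromethyl group, and C14 has the pyrazole ring's carbon-hydrogen unit as a neighbour. Going through the plane brings C15 of molecule B past C10 and C16 past C14. The twist of one ring against the other of molecule B reads 0° at the top, against about 45° at the outset and about 45° at the finish. Where C15 of molecule B passes C10, the nearest approach is F13···H10 at 1.99 Å. Here the top is a saddle point 5.8 kcal/mol above the start for molecule B. The end of molecule B lies at 0.0 kcal/mol against the start, which counts as level.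

A few caveats for my notes follow. The potential imitates ωB97M-V with def2-TZVPD. It is also worth writing down what the search covered. Each molecule has one computed saddle point here, and others may exist. Side by side, the comparison reads this way. Molecule A has the higher barrier, 11.0 kcal/mol above that of molecule B. One caution before I pin that gap on the axis alone. These molecules differ in more than the groups next to the axis.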